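Bonds to make in `Fc1cc(F)cc([C:2]([CH:5]=[C:4]=[O:10])=[O:9])c1.[CH:6]#[CH:1]>>Fc1cc(F)cc(-[c:2]2[cH:5][c:4](=[O:10])[cH:1][cH:6][o:9]2)c1`: O9-C6 and C4-C1. Bonds to break outright: none, as drawn.

The step drawn here, read from left to right, is a [4+2] cycloaddition of an alpha-oxoketene with an alkyne to a 4H-pyran-4-one.

Left side, molecule one: `[O:10]=[C:4]=[CH:5][C:2](=[O:9])c1cc(F)cc(F)c1`. Reading the chain from the aryl end, C2 is a carbonyl carbon, double-bonded to O9 and carrying a phenyl ring with a fluorine on each position meta to C2. Next along comes C5, which bears one hydrogen and has a double bond to C4. C4 in turn has a double bond to O10, and that is the ketene end. Left side, molecule two: `[CH:6]#[CH:1]`, with C6 and C1 joined by a triple bond and one hydrogen on each.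

Right side: `[O:10]=[c:4]1[cH:1][cH:6][o:9][c:2](-c2cc(F)cc(F)c2)[cH:5]1`, a single six-membered ring made of O9, C2, C5, C4, C1 and C6. O9 is the ring oxygen, bonded to C2 and C6. C4 is the ring carbonyl carbon, with O10 outside the ring and C5 and C1 as its ring neighbours.

The new O9-C6 bond joins the old carbonyl oxygen to one alkyne carbon. The new C4-C1 bond joins the ketene carbon bonded to O10 to the other alkyne carbon. Four more drawn bonds drop or rise in order: O9-C2 drops to a single bond, C2-C5 rises to a double bond, C5-C4 drops to a single bond, and C6-C1 goes from triple to double.

By reaction energy is meant the difference between the separate, relaxed molecules of the two sides; the energies are electronic, in the gas phase; the geometries come from B3LYP-D3(BJ)/def2-SVP and stay the same at both levels. The reaction energy of this step is -59.6 kcal/mol at B3LYP/def2-SVP, -64.4 kcal/mol at B3LYP-D3(BJ)/def2-SVP: the reaction energy shifts by -4.8 kcal/mol. In this class, with 277 steps counted, the same change of level shifts the reaction energy by -6.0 kcal/mol in the median, by -7.2 kcal/mol to -4.8 kcal/mol in eight of ten; among those counted, this step lies at the upper end of that span. For a further step of this class, take 6.0 kcal/mol off its reaction energy at B3LYP/def2-SVP to estimate the one at B3LYP-D3(BJ)/def2-SVP, allowing 1.2 kcal/mol, that span's farthest reach from its median; what the margin covers is the shift's spread among the counted steps, not the error of either level. For this step the rule yields -59.6 kcal/mol less 6.0 kcal/mol, that is -65.6 kcal/mol, against -64.4 kcal/mol at B3LYP-D3(BJ)/def2-SVP; the difference, 1.2 kcal/mol, is inside the margin. On the same geometries the more reliable ωB97M-V/def2-TZVP gives this step a reaction energy of -57.0 kcal/mol.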